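What does the barrier of this step come to in a second calculation on the same geometries, and what do I allow for on the next step like it?

Let us begin with what is drawn: `N#C[C:11]1=[C:3](C#N)[C@H:6]2[CH2:4][CH2:9][C@@H:5]1[CH:1]=[C:7]2c1ccco1>>N#C[c:11]1[c:3](C#N)[cH:6][c:7](-c2ccco2)[cH:1][cH:5]1.[CH2:4]=[CH2:9]`. The step drawn here, read from left to right, is a retro-Diels-Alder loss of an alkene from a bicyclooctadiene to an arene.

Now look at what sits on the reacting atoms of `N#C[C:3]1=[C:11](C#N)[C@H:5]2[CH:1]=[C:7](c3ccco3)[C@@H:6]1[CH2:4][CH2:9]2`. C11 and C3 each bear a cyano group, and a double bond joins them. C7 bears a furyl group, attached through the furan carbon next to the ring oxygen, and a double bond joins it to C1, which bears one hydrogen. C6 and C5 are the two bridgeheads, each with one hydrogen. Three bridges of two atoms run between them: C3 and C11, C7 and C1, and the saturated bridge of the methylene carbons C4 and C9. C6 is bonded to C3, C7 and C4; C5 is bonded to C11, C1 and C9. So the bridgehead C6 has the cyano-bearing C3 on one side and the furyl-bearing C7 on the other.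

Two bonds break: C6-C4 and C5-C9. The saturated bridge leaves as ethene, `[CH2:4]=[CH2:9]`, and C9-C4 rises to a double bond. C6-C3, C6-C7, C11-C5 and C5-C1, each single in the reactant, gain double-bond character. C3-C11 and C1-C7, each double in the reactant, give up double-bond character. What is new in the product `N#C[c:11]1[cH:5][cH:1][c:7](-c2ccco2)[cH:6][c:3]1C#N` is the arene ring of six carbons, with the cyano groups on neighbouring C11 and C3, the furyl group on C7, and one hydrogen each on C6, C1 and C5.

On geometries from B3LYP-D3(BJ)/def2-SVP throughout: electronic energies in the gas phase, with barriers from the reactant at its lowest located minimum. The barrier of this step: 31.0 kcal/mol at B3LYP-D3(BJ)/def2-SVP; 28.5 kcal/mol at B3LYP-D3(BJ)/def2-TZVP; the move, -2.5 kcal/mol. For that change the class's median is -2.5 kcal/mol over 78 steps computed alike; eight of ten lie between -2.8 kcal/mol and -2.1 kcal/mol; this step lies inside that span. For a next step of this class computed alike: add the class's median to the barrier at B3LYP-D3(BJ)/def2-SVP and allow for 0.4 kcal/mol: so near the sum came to the barrier at B3LYP-D3(BJ)/def2-TZVP in eight of ten or more of these steps. On this step itself 31.0 kcal/mol with the median added gives 28.5 kcal/mol, 0.0 kcal/mol from the 28.5 kcal/mol at B3LYP-D3(BJ)/def2-TZVP: within that allowance. With the geometries unchanged, a better level, ωB97M-V/def2-TZVP, gives this step a barrier of 37.0 kcal/mol.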